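Reactant end of the path, no bond touched yet: two separate molecules, `[CH:9]#[N+:8][NH-:7]` and `C/[N:5]=[CH:4]/CC(F)(F)F`, and at the other end of the path one molecule, `C[N:5]1[CH:9]=[N:8][NH:7][C@H:4]1CC(F)(F)F`.

The step drawn here, read from left to right, is a 1,3-dipolar cycloaddition of a nitrile imine to an imine.

Note to self: read the two molecules atom by atom. The nitrile imine is a chain of three heavy atoms, C9, N8 and N7, and it carries hydrogens and nothing else: one hydrogen on C9, one on N7. As drawn, C9 is triple-bonded to N8, N8 holds the formal plus charge and N7 the formal minus charge. N8 bears no group, only its two chain neighbours. The imine has its double bond between N5 and C4. N5 carries a methyl group. C4 carries one hydrogen and a methylene group, and that methylene group carries the trifluoromethyl group, so the fluorines stand on the carbon next but one to C4.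

Now what has to happen between the two ends. Two new bonds form: C9-N5 and N7-C4. Each end atom of the chain picks up one atom of the imine: the carbon C9 takes the nitrogen N5, and the nitrogen N7 takes the carbon C4. As drawn, no bond breaks. N5-C4 drops to a single bond. C9-N8, triple as drawn in the reactant, stands as a double bond in the product. N8-N7 is drawn single on both sides. The product is drawn with no formal charges.

Walking round the product: N5 is bound to its methyl group, to C9 and to C4. C9 still has its hydrogen and is double-bonded to N8, N8 is bound to N7, and N7 still has its hydrogen and is bound to C4. C4 has its hydrogen and the methylene group, and it is a stereocentre, drawn with one defined configuration. The methyl group, the methylene group and the trifluoromethyl group come through with their own bonds unchanged as drawn.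

At the saddle point the reacting atoms form a ring of five atoms: C9, N8, N7, C4 and N5.

At B3LYP-D3(BJ)/def2-SVP in the gas phase: electronic energies, counted from the complex of the two partners; a bond's progress is the share made of its change in Wiberg bond order between the path's two ends. 9.2 kcal/mol up to the saddle point, -51.9 kcal/mol from end to end of the path. The saddle point has C9-N5 at 2.03 Å (bond order 0.34) and N7-C4 at 2.69 Å (bond order 0.12). There the two forming bonds have come 20% of their way on the mean; in its class, 39 steps computed alike, the median is 21% and eight of ten lie between 19% and 24%: this step lies at the lower edge of that span, within a point of its end. Cut in two at their median reaction energy, -52.4 kcal/mol, these steps part so: the more downhill half has its saddle points at a median of 20%, the other half at 22%: 2 points apart, the more downhill half the less far along, but step by step the tie is weak (a correlation of +0.39 between reaction energy and progress; under +0.50): in this class the two halves do not part clearly; this step is of the less downhill half. Taken class by class, 154 classes computed alike: the classes' saddle points lie at a median of 26% in the third with the most downhill median reaction energies (-108.0 kcal/mol to -35.0 kcal/mol), 39% in the middle third, 51% in the third at the uphill end (-10.0 kcal/mol to +38.3 kcal/mol); this step's class, at -52.4 kcal/mol, belongs to the first third; for related steps textbooks know this direction, the more downhill the earlier the saddle point, as the Hammond postulate. In this step's class the bonds have come within 3 points of the class's median in eight of ten or more of the steps: so much to allow for on a next step of the class.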